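The forecaster pictured in `N#Cc1cccc(/[CH:6]=[CH:4]/[O:3][CH2:9][C:8]#[CH:2])c1>>N#Cc1cccc([C@@H:6]([CH:2]=[C:8]=[CH2:9])[CH:4]=[O:3])c1` a cyclic array of six atoms: O3, C4 and C6 on one side, C9, C8 and C2 on the other.

The drawing itself settles what has to change. On the left, C6 carries the aryl ring with its cyano group, C6 and C4 share a double bond, and O3 links C4 to the methylene carbon C9. C9 is joined to C8, and C8 and C2 share the triple bond at the end of the chain. On the right, C6 bears a hydrogen, the aryl ring, the aldehyde carbon C4 and the allene carbon C2. So C6-C2 forms and O3-C9 breaks. C4-O3 rises to a double bond, C9-C8 rises to a double bond, C8-C2 drops to a double bond, and C6-C4 drops to a single bond.

As drawn, from left to right, this step is a propargyl Claisen-type [3,3]-sigmatropic rearrangement to an allene.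

How high should the climb be? The forecaster reasoned that nothing would ionize and that no intermediate would intervene. It reasoned that the cost would lie in bending the linear alkyne toward a six-membered ring. It also expected a cost from partly losing both pi systems ahead of a complete carbonyl and a complete allene. The forecaster thought the aryl ring would lose its conjugation as C6 went tetrahedral, and it expected a small extra charge on the barrier from that. The cyano group was thought to be too remote to help or hurt much.

How long should the two changing bonds be at the top? The forecaster reasoned that an sp carbon at C2 would give a somewhat long forming bond. It expected the breaking O3-C9 to be stretched as well, with the forming C6-C2 still longer.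

And where should the saddle point lie along the path? The forecaster argued that the strong pull toward a carbon-oxygen double bond would leave the two bonds roughly symmetric in progress. It concluded that the transition state would be central, neither early nor late.

What sort of path does the calculation find? The path has a single stage, and its saddle point has a single imaginary frequency of 487i cm-1. The motion through that saddle point divides between the two bonds: O3-C9 makes up 61% of the stretching of the two forming and breaking bonds in the imaginary mode, and C6-C2 makes up 39% of the stretching of the two forming and breaking bonds in the imaginary mode.

What happens to the bond to oxygen? The optimised reactant has O3-C9 at 1.42 Å at the reactant end of the path, and the saddle point has O3-C9 at 1.84 Å at the transition state. The forecast of 1.98 Å for O3-C9 came out 0.14 Å too long, which counts as a hit.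

What of the new bond between the two carbon ends? In the calculation the saddle point has C6-C2 at 2.23 Å. The forecast of 2.25 Å for C6-C2 came out 0.02 Å too long, which counts as a hit. The finished bond stands at C6-C2 at 1.51 Å at the product end of the path.

How far have the bonds come at that point? By bond order is meant the Wiberg bond order in the IAO basis, by charge the IAO charge, at B3LYP-D3(BJ)/def2-SVP. The two bonds named in the drawing have a C6-C2 bond order of 0.30 at the transition state and an O3-C9 bond order of 0.48. On the oxygen side of the ring the computed structure has a C4-O3 bond order of 1.40 beside a C6-C4 bond order of 1.43. On the alkyne side it has a C9-C8 bond order of 1.37 beside a C8-C2 bond order of 2.46. Oxygen itself carries -0.31 e on O3 at the reactant end of the path, and then -0.39 e on O3 at the transition state. Measured against both ends of the path, C6-C2 stands at 31% of its change in bond order, and O3-C9 stands at 49% of its change in bond order. On average the two forming and breaking bonds stand at 40% of their change in bond order, with a synchronicity of 0.77 at the transition state. The blind forecast that the transition state would be central does not hold: the saddle point is early.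

That leaves the energies. Unless something else is named, an energy here is an electronic energy at ωB97M-V/def2-TZVP on geometries from B3LYP-D3(BJ)/def2-SVP in the gas phase, and a barrier is counted from the minimum at the reactant end of the path.

What separates the two ends? Aldehyde and allene lie at a -20.0 kcal/mol reaction energy in electronic energy between the minima at the two ends of the path at ωB97M-V/def2-TZVP//B3LYP-D3(BJ)/def2-SVP in the gas phase.

And the climb itself? The calculation arrives at a 30.9 kcal/mol barrier in electronic energy above the minimum at the reactant end of the path at ωB97M-V/def2-TZVP//B3LYP-D3(BJ)/def2-SVP in the gas phase. The blind forecast of 31.0 kcal/mol for the barrier in electronic energy above the minimum at the reactant end of the path at ωB97M-V/def2-TZVP//B3LYP-D3(BJ)/def2-SVP in the gas phase came out 0.1 kcal/mol too high, which counts as a hit.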